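Six atoms carry the whole change in `C/[CH:8]=[CH:9]/[CH2:5][O:6]/[CH:7]=[CH:3]/F`: C3, C7, O6, C5, C9 and C8, which at the transition state close into a ring of six atoms in a chair shape. Read around that ring, the drawn structures say what has to happen. C3-C8 forms and joins the fluorine-bearing carbon to the methyl-bearing carbon. O6-C5 breaks and frees the methylene carbon from the ether oxygen. C7-O6 rises to a double bond and becomes the aldehyde group of the product. C5-C9 rises to a double bond and gives the terminal vinyl group. C3-C7 drops to a single bond, and C9-C8 drops to a single bond. The outcome is `C[C@H:8]([CH:9]=[CH2:5])[C@H:3](F)[CH:7]=[O:6]`, in which C3 and C8 are both stereocentres.

One reactant, one saddle point, one product: how high is the barrier between them? And which barrier is meant, when the same saddle point can be quoted in several kinds of energy? A convention has to be fixed before any value is quoted: barriers are counted from the reactant at its lowest located minimum; unless something else is named they are given in electronic energy, in the gas phase, at ωB97M-V/def2-TZVP//B3LYP-D3(BJ)/def2-SVP.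

On that footing the calculation finds a 28.4 kcal/mol barrier in electronic energy above the reactant at its lowest located minimum at ωB97M-V/def2-TZVP//B3LYP-D3(BJ)/def2-SVP in the gas phase. What does the vibrational ground state do to this value? According to the frequencies, going from electronic energy to electronic energy with zero-point energy at B3LYP-D3(BJ)/def2-SVP in the gas phase lowers the barrier, counted from the reactant at its lowest located minimum, by 1.3 kcal/mol. The resulting quantity is a 27.1 kcal/mol barrier in electronic energy with zero-point energy above the reactant at its lowest located minimum at ωB97M-V/def2-TZVP//B3LYP-D3(BJ)/def2-SVP in the gas phase. With the thermal terms included, going from electronic energy to enthalpy at B3LYP-D3(BJ)/def2-SVP in the gas phase lowers the barrier, counted from the reactant at its lowest located minimum, by 1.8 kcal/mol, and the step then shows a 26.5 kcal/mol barrier in enthalpy above the reactant at its lowest located minimum at ωB97M-V/def2-TZVP//B3LYP-D3(BJ)/def2-SVP in the gas phase.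

The free energy of activation is the difference in Gibbs free energy between the transition state and the reference minimum, the quantity that enters the exponent of a rate expression from transition state theory. Where does it stand for this rearrangement? In the harmonic treatment, going from electronic energy to free energy (harmonic, 1 atm) at B3LYP-D3(BJ)/def2-SVP in the gas phase moves the barrier, counted from the reactant at its lowest located minimum, by 0.0 kcal/mol, which counts as about the same. Does the standard state matter for a step that has a single reactant molecule? Computed for the other standard state, going from electronic energy to free energy (harmonic, 1 M) at B3LYP-D3(BJ)/def2-SVP in the gas phase moves the barrier, counted from the reactant at its lowest located minimum, by 0.0 kcal/mol, which counts as about the same. There remains the handling of the low-frequency modes of the open chain and of the ring at the saddle point. With that correction the rearrangement has a 28.0 kcal/mol barrier in free energy (low modes after Grimme, 1 atm) above the reactant at its lowest located minimum at ωB97M-V/def2-TZVP//B3LYP-D3(BJ)/def2-SVP in the gas phase.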